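The question is which bonds change in `COC(OC)[S@@+:6]([CH2-:3])[C:8](C)(C)[CH3:7]>>COC(OC)[S:6][CH3:3].C[C:8](C)=[CH2:7]`, and what barrier the calculation gives for this step.

In the reactant `COC(OC)[S@@+:6]([CH2-:3])[C:8](C)(C)[CH3:7]`, S6 carries a formal positive charge and three carbon groups: the dimethoxymethyl group, the methylene carbon C3 with its formal negative charge, and the tert-butyl group, attached through its quaternary carbon C8. C8 bears C7 and two further methyl groups, and C7 is one of the three methyl carbons of the tert-butyl group, with H7 among its three hydrogens. S6 is drawn as a stereocentre.

The step drawn here, read from left to right, is an alpha',beta elimination of a free sulfonium ylide over five centres, the ylide carbon taking the beta hydrogen, giving an alkene and a sulfide.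

The ylide carbon is C3, and the beta hydrogen is H7 on C7. H7-C7 breaks and H7-C3 forms. C8-S6 breaks in the same step, which takes the tert-butyl group off S6. C7-C8 rises to a double bond. In the sulfide `COC(OC)[S:6][CH3:3]`, C3 is now a methyl group on neutral S6; in the alkene `[CH2:7]=[C:8](C)C`, C7 is a methylene end.

Counted from the reactant at its lowest located minimum: electronic energies, gas phase, geometries from B3LYP-D3(BJ)/def2-SVP throughout. The barrier of this step: 9.4 kcal/mol at B3LYP/def2-SVP; 10.8 kcal/mol at B3LYP-D3(BJ)/def2-SVP; the move, +1.4 kcal/mol. In its class 62 steps are computed alike, median move +0.2 kcal/mol; eight of ten moves range from -0.9 kcal/mol to +0.8 kcal/mol: this step lies over the upper end of that span. The class's median move is small, +0.2 kcal/mol, so it is the allowance that counts; for a next step computed alike, put the B3LYP-D3(BJ)/def2-SVP barrier at the B3LYP/def2-SVP barrier plus the class's median, allowance 1.1 kcal/mol: for eight of ten or more of the counted steps the allowance was enough. With nothing added this step's barriers at B3LYP/def2-SVP and at B3LYP-D3(BJ)/def2-SVP lie 1.4 kcal/mol apart; the class's median added gives a sum of 9.6 kcal/mol, 1.2 kcal/mol away: outside the allowance. This step is one of the 62 steps counted. With the geometries unchanged, a better level, ωB97M-V/def2-TZVP, gives this step a barrier of 19.3 kcal/mol.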